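Question: for the step `CC[C:6]#[N+:5][O-:1].C[C:7]#[C:8]Br>>CC[c:6]1[n:5][o:1][c:8](Br)[c:7]1C`, how high is the barrier, how long are the two forming bonds at the transition state, and where on the path does that transition state lie?

The forecaster could see the two structures, the bonds that change, the level and the medium, and it could see no number from the calculation. The step drawn here, read from left to right, is a 1,3-dipolar cycloaddition of a nitrile oxide to an alkyne. Partner A is `CC[C:6]#[N+:5][O-:1]`, which bears O1, N5 and C6, and partner B is `C[C:7]#[C:8]Br`, which bears C7 and C8.

The structures show the following. In partner A, C6 carries the ethyl group and is triply bonded to N5, and N5 bears O1. The formal charges are plus on N5 and minus on O1. Partner B has a triple bond between C7 and C8, with the methyl group on C7 and the bromine on C8. Two bonds must form, C6-C7 and O1-C8. In the product, O1, N5, C6, C7 and C8 make up a five-membered ring, and the ethyl group, the methyl group and the bromine all stay on their carbons.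

The forecaster judged the ethyl group on C6 to be a weak donor. It reasoned that the methyl group and the bromine would leave the alkyne fairly unpolarized. The forecaster concluded that neither partner would be strongly activated or deactivated. It expected a moderate electronic barrier from that reading. The forecaster reasoned that bringing two molecules together would add a further cost in free energy. For the geometry, it expected C6-C7 to be the more advanced contact because the nitrile oxide carbon would be the better terminus in this pairing. The forecaster pictured O1-C8 as the longer contact of the two. It reasoned that both contacts would stay long against the final ring bonds and that the reactants would be barely distorted. The forecaster concluded that the transition state would lie early on the path.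

Now to the calculation. Throughout, energies are given in free energy (harmonic, 1 M) at ωB97M-V/def2-TZVP//B3LYP-D3(BJ)/def2-SVP in the gas phase and a barrier is counted from the separated molecules, unless something else is named. The first thing to settle is the height of the climb. The calculation arrives at a barrier that comes to 28.3 kcal/mol above the separated molecules, in free energy (harmonic, 1 M) at ωB97M-V/def2-TZVP//B3LYP-D3(BJ)/def2-SVP in the gas phase; the blind forecast of 24.0 kcal/mol for the barrier in free energy (harmonic, 1 M) above the separated molecules at ωB97M-V/def2-TZVP//B3LYP-D3(BJ)/def2-SVP in the gas phase turned out 4.3 kcal/mol too low. The step as a whole carries a reaction energy of -70.3 kcal/mol between the separate, relaxed molecules of the two sides, in free energy (harmonic, 1 M) at ωB97M-V/def2-TZVP//B3LYP-D3(BJ)/def2-SVP in the gas phase.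

Next comes the geometry of the saddle point. The optimised structure has a C6-C7 distance of 2.27 Å at the transition state, and the forecast of 2.18 Å for C6-C7 turned out 0.09 Å too short, which counts as a hit. Across the other gap lies an O1-C8 distance of 2.33 Å. The forecast of 2.45 Å for O1-C8 turned out 0.12 Å too long, which counts as a hit. The finished ring has a C6-C7 distance of 1.44 Å at the product end of the path and an O1-C8 distance of 1.34 Å.

How far have the electrons moved at that point? Here by bond order is meant the Wiberg bond order in the IAO basis, by charge the IAO charge, at B3LYP-D3(BJ)/def2-SVP. Between the partners, partner A has given up 0.03 e of charge at the transition state, and partner B has taken up 0.03 e of charge at the transition state. Atom by atom, the calculation has a charge of -0.02 e on C6 at the reactant end of the path and a charge of 0.03 e on C6 at the transition state. The other end of the new carbon-carbon bond shows a charge of -0.05 e on C7 at the reactant end of the path and a charge of -0.08 e on C7 at the transition state.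

The bond orders come next. The two new contacts stand at C6-C7 with a bond order of 0.24 and O1-C8 with a bond order of 0.19. Inside the partners, the same structure has N5-O1 with a bond order of 1.42, C6-N5 with a bond order of 2.14 and C7-C8 with a bond order of 2.52. C6-C7 has covered 20% of the way to its product bond order, and O1-C8 has covered 17% of the way to its product bond order. The two forming bonds have made 19% of their change in bond order on average, with a synchronicity of 0.90 at the transition state. At the transition state, C6-C7 and O1-C8 are about equally far along. Along the path the bonds change in one stage.

What remains is the position of the transition state on the path. The blind forecast that the transition state would be early holds: the transition state is early.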